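Which bonds have to be made in `CC(=O)[N-:3][N+:5](C)=[CH2:2].CNC(=O)[CH:9]=[CH2:4]>>CNC(=O)[C@H:9]1[N:3](C(C)=O)[N:5](C)[CH2:2][CH2:4]1`, C2-C4 and N3-C9 alone, and which have to break? The step drawn here, read from left to right, is a 1,3-dipolar cycloaddition of an azomethine imine to an alkene. On the left you have two molecules. The dipole is the chain C2, N5, N3: C2 is a methylene end doubly bonded to N5, N5 carries a methyl group and the formal positive charge, and N3 carries an acetyl group and the formal negative charge. Its partner is an alkene with C4 doubly bonded to C9, where C4 is a methylene end and C9 holds one hydrogen and the methylcarbamoyl group. What is new on the right? C2-C4 forms, joining the two methylene ends, and N3-C9 forms, joining the acetyl-bearing nitrogen to the substituted alkene carbon. And what is gone? C2-N5 drops to a single bond and C4-C9 drops to a single bond, and no atom leaves. The right side is one molecule, a saturated ring of five atoms: two nitrogens side by side and three carbons. N3 and N5 are neutral there, and C9 is a stereocentre as drawn. By reaction energy is meant the difference between the separate, relaxed molecules of the two sides; one set of geometries, optimised at B3LYP-D3(BJ)/def2-SVP, serves both levels; the comparison is of electronic energies in the gas phase. The reaction energy of this step is -55.3 kcal/mol at B3LYP-D3(BJ)/def2-SVP, -45.6 kcal/mol at B3LYP-D3(BJ)/def2-TZVP; that is a shift of +9.7 kcal/mol. Over 238 counted steps of this class, the shift has a median of +8.8 kcal/mol, eight of ten from +8.0 kcal/mol to +10.1 kcal/mol; among those counted, this step lies inside that span. For a further step in this class, its reaction energy at B3LYP-D3(BJ)/def2-SVP plus 8.8 kcal/mol stands for the one at B3LYP-D3(BJ)/def2-TZVP, allowing 1.3 kcal/mol, that span's farthest reach from its median; such a margin covers the move from one level to the other and says nothing of the error left at the second. For this step the rule yields -55.3 kcal/mol plus 8.8 kcal/mol, that is -46.5 kcal/mol, against -45.6 kcal/mol at B3LYP-D3(BJ)/def2-TZVP, a gap of 0.9 kcal/mol, inside the margin.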